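What could the forecaster see, and what not? It saw the drawn structures, the list of bonds that change, and the question. It saw no number. I put myself in the same seat and read the structures.

The reactant is `O1[C@@H:4]([CH3:6])[C@H:2]1[CH3:3]`. It is a three-membered ring of one oxygen and two carbons, C4 and C2. Each ring carbon bears a methyl group: C6 on C4, C3 on C2. H6 sits on C6. H3 sits on C3. The products are `O([CH:4]=[CH2:6])[CH:2]=[CH2:3]` and `[H][H]`.

I list the changes. C6-H6 breaks. C3-H3 breaks. C4-C2 breaks, so the small ring is gone in the product. H6-H3 forms. C6-C4 rises to a double bond. C2-C3 rises to a double bond. The oxygen keeps both of its carbons. At the transition state the reacting atoms form a ring of six atoms: H6, C6, C4, C2, C3, H3.

Now the forecast. The forecaster reasoned that two nonpolar bonds from carbon to hydrogen would have to stretch while the two hydrogens are pushed toward each other. It reasoned that the ring bond would have to open as well. The forecaster thought of related losses of hydrogen from saturated frameworks as its yardstick for the barrier. It expected the opening of the small ring, the kind of functional and the zero-point correction to take something off that yardstick.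

On geometry, the forecaster reasoned from the near mirror symmetry of the reactant. It expected both bonds to hydrogen to be stretched by like amounts. It thought that such saddle points often break symmetry slightly, so it guessed slightly unequal lengths, with C6-H6 expected to be the longer one.

On position, the forecaster judged both bonds to hydrogen to be strongly stretched and H6-H3 to be substantially formed. It expected a step that costs energy, so it guessed a late transition state.

That is the forecast. I move to the calculation.

The data set of Grambow, Pattanaik and Green reports no path followed down from this saddle point; it checked that the motion of the imaginary mode fits the bonds that change. The saddle point and the energies at B97-D3/def2-mSVP are the set's: electronic energies with zero-point energy in the gas phase, each side as the set optimised it, the molecules of a side together as one complex. Ours, at B3LYP-D3(BJ)/def2-SVP on the set's geometries, are the bond orders (Wiberg, IAO basis), the IAO charges and any energy named at that level.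

I take the bonds to hydrogen one by one. The reactant has a C6-H6 distance of 1.10 Å in the reactant. At the saddle point I find a C6-H6 distance of 1.65 Å at the transition state. On that length: the forecast of 1.56 Å for C6-H6 came out 0.09 Å too short, which counts as a hit.

Next, its mirror partner. The optimised reactant shows a C3-H3 distance of 1.10 Å in the reactant. The saddle point has a C3-H3 distance of 1.56 Å at the transition state. The forecast of 1.50 Å for C3-H3 came out 0.06 Å too short, which counts as a hit.

Then the ring bond. It stands at a C4-C2 distance of 1.48 Å in the reactant, and the saddle point shows a C4-C2 distance of 1.89 Å at the transition state. The new bond between the hydrogens comes with an H6-H3 distance of 0.88 Å, beside an H6-H3 distance of 0.75 Å in the products' complex.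

Lengths are one measure. Bond orders are the other. The two bonds that gain double-bond character show a C6-C4 bond order of 1.53 at the transition state and a C2-C3 bond order of 1.52. How far has each forming or breaking bond come? For the bonds to hydrogen: C6-H6 has made 68% of its change in bond order, and C3-H3 has made 66% of its change in bond order. For the other two: C4-C2 has made 60% of its change in bond order, and H6-H3 has made 59% of its change in bond order. I also note a synchronicity of 0.96 at the transition state. As an overall figure, the four forming and breaking bonds have made 63% of their change in bond order on average at the transition state. Where the saddle point lies: the blind forecast that the transition state would be late holds: the saddle point is late.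

The mode at the saddle point has a single imaginary frequency of 1045i cm-1.

Energies are what remains. The two sides differ by a 22.2 kcal/mol reaction energy. The way back has a 41.2 kcal/mol reverse barrier above the products' complex. The forward climb comes out as a barrier of 63.4 kcal/mol above the reactant. Against that number, the blind forecast of 88.0 kcal/mol for the barrier came out 24.6 kcal/mol too high.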